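Look at the reactant `[H]/N=[C:7](\C)[C@H:1](O)[CH:8]=[O:5]` and the product `[H]/N=[C:7](\C)[O:5]/[CH:8]=[CH:1]/O` side by side, and start where the forecaster started. The forecaster pictured a shift of the imidoyl carbon from one end of a three-atom chain to the other. You can read the bookkeeping off the drawings. C7 carries the imine nitrogen and a methyl group. C1-C7 breaks, C7-O5 forms, C1-C8 rises to a double bond, and C8-O5 drops to a single bond. The reacting atoms C1, C7, O5 and C8 form a ring of four atoms at the transition state.

How hard should such a move be? The forecaster reasoned that a four-centre migration would suffer from poor orbital overlap, so the barrier should be high. It thought that the lone pair on the imine nitrogen could support C7 during the transfer, and that the hydroxyl group on C1 could stabilise the developing enol. The barrier was therefore expected to lie under that of a plain alkyl shift. Where would the saddle point sit? The forecaster judged the trade of bonds to be roughly even in energy, so the transition state should stand in the middle of the path. And the partial bonds? Both were expected to be long, with C1-C7 stretched beyond its normal length and C7-O5 expected to be somewhat the shorter of the two.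

Now turn to the calculation, geometry first. What does the new bond look like at the saddle point? The optimised structure has C7-O5 measuring 1.88 Å at the transition state, on the way to C7-O5 measuring 1.36 Å at the product end of the path. The blind forecast of 1.95 Å for C7-O5 at the transition state was 0.07 Å too long, which counts as a hit. The departing bond is the other side of the ring. It starts with C1-C7 measuring 1.53 Å at the reactant end of the path, and the saddle point shows C1-C7 measuring 2.45 Å at the transition state. On this distance, the forecast of 2.05 Å for C1-C7 was 0.40 Å too short.

How far has each bond come? You need a convention here: by bond order is meant the Wiberg bond order in the IAO basis, by charge the IAO charge, at B3LYP-D3(BJ)/def2-SVP. With that in hand, C1-C7 stands at 91% of its change in bond order at the transition state, while C7-O5 stands at 29% of its change in bond order. C1-C7 is further along than C7-O5 at the transition state. For the pair as a whole, the two forming and breaking bonds have made 60% of their change in bond order on average at the transition state. As to where the saddle point lies, the blind forecast that the transition state would be central holds: the saddle point is central.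

Which of the two bonds moves in the reactive vibration? The saddle point carries a single imaginary frequency of 455i cm-1, and in it C7-O5 makes up 89% of the stretching of the two forming and breaking bonds in the imaginary mode.

Only now ask for energies, and fix the terms: the level is ωB97M-V/def2-TZVP//B3LYP-D3(BJ)/def2-SVP in the gas phase and the energies are given in electronic energy, unless something else is named; a barrier is counted from the minimum at the reactant end of the path. What does the step cost overall? Between its ends the computed path has a 10.2 kcal/mol reaction energy in electronic energy between the minima at the two ends of the path at ωB97M-V/def2-TZVP//B3LYP-D3(BJ)/def2-SVP in the gas phase. At this level the step is more uphill than the roughly even trade of bonds that the forecaster expected. How high is the climb? Two other functionals come ahead of the reference value. One yields a barrier of 77.7 kcal/mol in electronic energy above the minimum at the reactant end of the path at B3LYP-D3(BJ)/def2-SVP in the gas phase. The next yields a barrier of 79.4 kcal/mol in electronic energy above the minimum at the reactant end of the path at M06-2X/def2-TZVP//B3LYP-D3(BJ)/def2-SVP in the gas phase. The reference calculation arrives at a barrier of 80.7 kcal/mol in electronic energy above the minimum at the reactant end of the path at ωB97M-V/def2-TZVP//B3LYP-D3(BJ)/def2-SVP in the gas phase. Set against that height, the blind forecast of 48.0 kcal/mol for the barrier in electronic energy above the minimum at the reactant end of the path at ωB97M-V/def2-TZVP//B3LYP-D3(BJ)/def2-SVP in the gas phase was 32.7 kcal/mol too low.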